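Which number is "the barrier" of this step, when one saddle point gets quoted with several values?

Let us begin with the drawing, `N#C[C:5]#[N+:8][O-:6].COC[C:2](C)=[S:7]>>COC[C@:2]1(C)[O:6][N:8]=[C:5](C#N)[S:7]1`. C5 carries the cyano group and is bonded to N8, and N8 carries O6, the atom with the formal negative charge. C2 carries a methyl group and a methoxymethyl group, and it is doubly bonded to S7. Two bonds form, C5-S7 and O6-C2, while S7-C2 drops to a single bond and C5-N8 drops from a triple to a double bond. The product is a ring of five atoms, running C2, O6, N8, C5, S7. As drawn, from left to right, this step is a 1,3-dipolar cycloaddition of a nitrile oxide to a thiocarbonyl group.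

Three things are open. How high is the climb from the two molecules to the saddle point? What becomes of that height as each term joins the bare electronic energy? And where does the step end?

Each value you have met can be a correct answer, once its kind of energy, its zero, its level and its medium are named. For a start, unless something else is named, barriers are counted from the separated molecules and given in electronic energy, in the gas phase, at ωB97M-V/def2-TZVP//B3LYP-D3(BJ)/def2-SVP. On that convention the two molecules face a 6.8 kcal/mol barrier at ωB97M-V/def2-TZVP//B3LYP-D3(BJ)/def2-SVP in the gas phase, in electronic energy, above the separated molecules.

Now we walk from one kind of energy to the next. Zero-point energy comes in, and the step shows a 6.8 kcal/mol barrier at ωB97M-V/def2-TZVP//B3LYP-D3(BJ)/def2-SVP in the gas phase, in electronic energy with zero-point energy, above the separated molecules. Passing to enthalpy, the calculation finds a 6.6 kcal/mol barrier at ωB97M-V/def2-TZVP//B3LYP-D3(BJ)/def2-SVP in the gas phase, in enthalpy, above the separated molecules.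

The free energy of activation is the difference in Gibbs free energy between the saddle point and the separated molecules, at a stated temperature and standard state. For this step it comes out as a 17.2 kcal/mol barrier at ωB97M-V/def2-TZVP//B3LYP-D3(BJ)/def2-SVP in the gas phase, in free energy (harmonic, 1 atm), above the separated molecules. The barrier, counted from the separated molecules, rises by 10.4 kcal/mol when free energy (harmonic, 1 atm) takes the place of electronic energy at B3LYP-D3(BJ)/def2-SVP in the gas phase.

The next choice is the treatment of the low modes. Handled after Grimme, they give the step an 18.1 kcal/mol barrier at ωB97M-V/def2-TZVP//B3LYP-D3(BJ)/def2-SVP in the gas phase, in free energy (low modes after Grimme, 1 atm), above the separated molecules.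

The final choice is the standard state. Here the step has a 15.3 kcal/mol barrier at ωB97M-V/def2-TZVP//B3LYP-D3(BJ)/def2-SVP in the gas phase, in free energy (harmonic, 1 M), above the separated molecules. With the Grimme treatment, it has a 16.2 kcal/mol barrier at ωB97M-V/def2-TZVP//B3LYP-D3(BJ)/def2-SVP in the gas phase, in free energy (low modes after Grimme, 1 M), above the separated molecules.

That leaves the place where the step leads, the closed ring. The step has a -31.8 kcal/mol reaction energy at B3LYP-D3(BJ)/def2-SVP in the gas phase, in electronic energy, between the minima at the two ends of the path. It ends with a -43.5 kcal/mol reaction energy at ωB97M-V/def2-TZVP//B3LYP-D3(BJ)/def2-SVP in the gas phase, in electronic energy, between the minima at the two ends of the path.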